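We start at the board with the groups around the reacting atoms: `C1COC([C:5](=[CH2:8])[CH2:6][N:7]=[N+:2]=[N-:1])O1>>C1COC([C:5]([CH2:8][N:1]=[N+:2]=[N-:7])=[CH2:6])O1`. C5 carries a five-membered ring with two oxygen atoms, attached through the ring carbon that stands between those oxygens. C5 also holds two methylene carbons, C8 by a double bond and C6 by a single bond. C6 bears the azide chain through N7, and the chain runs on through N2 to the terminal N1. As drawn on the left, N2 has the positive formal charge and N1 the negative one.

Now we read across the arrow. N1-C8 forms and N7-C6 breaks. C6-C5 rises to a double bond, and C5-C8 drops to a single bond. On the right, the azide chain stands on C8 through N1, and N7 is the terminal atom. The step drawn here, read from left to right, is a [3,3]-sigmatropic shift of an allylic azide (Winstein rearrangement). The molecules on the two sides of this step are the same, though atoms have changed places: the step is degenerate.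

The saddle point and the minima on both sides are optimised at B3LYP-D3(BJ)/def2-SVP, and every other level we look at is a single point on those structures. How high is the barrier from the reactant to that saddle point? What is the reaction energy? And how far do these numbers differ from one level to the next?

Unless the sentence names something else, read every energy as electronic energy at B3LYP-D3(BJ)/def2-SVP in the gas phase and every barrier as measured from the reactant at its lowest located minimum. The calculation gives a barrier of 25.6 kcal/mol at B3LYP-D3(BJ)/def2-SVP in the gas phase, in electronic energy, above the reactant at its lowest located minimum. Next to it stands a 0.0 kcal/mol reaction energy at B3LYP-D3(BJ)/def2-SVP in the gas phase, in electronic energy, between the reactant and the product, each at its lowest located minimum.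

We begin by taking the dispersion term away: what does B3LYP/def2-SVP give? Here we have a barrier of 28.1 kcal/mol at B3LYP/def2-SVP//B3LYP-D3(BJ)/def2-SVP in the gas phase, in electronic energy, above the reactant at its lowest located minimum. With it comes a 0.0 kcal/mol reaction energy at B3LYP/def2-SVP//B3LYP-D3(BJ)/def2-SVP in the gas phase, in electronic energy, between the reactant and the product, each at its lowest located minimum. At B3LYP-D3(BJ)/def2-SVP, in electronic energy, the D3(BJ) dispersion term lowers the barrier, counted from the reactant at its lowest located minimum, by 2.5 kcal/mol.

Now we put the dispersion term back and change the basis set alone. What comes out of B3LYP-D3(BJ)/6-31G(d)? On those same geometries we have a barrier of 22.3 kcal/mol at B3LYP-D3(BJ)/6-31G(d)//B3LYP-D3(BJ)/def2-SVP in the gas phase, in electronic energy, above the reactant at its lowest located minimum. Alongside it we find a 0.0 kcal/mol reaction energy at B3LYP-D3(BJ)/6-31G(d)//B3LYP-D3(BJ)/def2-SVP in the gas phase, in electronic energy, between the reactant and the product, each at its lowest located minimum. From B3LYP-D3(BJ)/def2-SVP to B3LYP-D3(BJ)/6-31G(d)//B3LYP-D3(BJ)/def2-SVP the barrier, counted from the reactant at its lowest located minimum, falls by 3.3 kcal/mol; both barriers are in electronic energy in the gas phase.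

Back on the original basis set, we change the functional. What does PBE0-D3(BJ)/def2-SVP say? The computed answer is a barrier of 28.3 kcal/mol at PBE0-D3(BJ)/def2-SVP//B3LYP-D3(BJ)/def2-SVP in the gas phase, in electronic energy, above the reactant at its lowest located minimum. The two sides stand at a 0.0 kcal/mol reaction energy at PBE0-D3(BJ)/def2-SVP//B3LYP-D3(BJ)/def2-SVP in the gas phase, in electronic energy, between the reactant and the product, each at its lowest located minimum. From B3LYP-D3(BJ)/def2-SVP to PBE0-D3(BJ)/def2-SVP//B3LYP-D3(BJ)/def2-SVP the barrier, counted from the reactant at its lowest located minimum, rises by 2.7 kcal/mol; both barriers are in electronic energy in the gas phase.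

One last calculation remains on our list, where functional and basis set both differ from those of the optimisation. What do we read from ωB97M-V/def2-TZVP? On those same geometries we come to a barrier of 28.0 kcal/mol at ωB97M-V/def2-TZVP//B3LYP-D3(BJ)/def2-SVP in the gas phase, in electronic energy, above the reactant at its lowest located minimum. Beside it we write a 0.0 kcal/mol reaction energy at ωB97M-V/def2-TZVP//B3LYP-D3(BJ)/def2-SVP in the gas phase, in electronic energy, between the reactant and the product, each at its lowest located minimum. From B3LYP-D3(BJ)/def2-SVP to ωB97M-V/def2-TZVP//B3LYP-D3(BJ)/def2-SVP the barrier, counted from the reactant at its lowest located minimum, rises by 2.4 kcal/mol; both barriers are in electronic energy in the gas phase.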